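`C1COC([CH2:4][OH:6])O1.CC(C)[CH:2]=[O:5]`

Four bonds go on the board first, H4-C2, H6-O5, H4-C4 and O6-H6, and we read them off `C1COC([CH2:4][OH:6])O1.CC(C)[CH:2]=[O:5]>>C1COC([CH:4]=[O:6])O1.CC(C)[CH2:2][OH:5]`. H4-C4 and O6-H6 break, while H4-C2 and H6-O5 form. H4 travels from C4 to C2, and H6 travels from O6 to O5. The step drawn here, read from left to right, is an uncatalysed transfer of two hydrogens from an alcohol to a carbonyl group.

Let us look at each partner in turn. The alcohol `[OH:6][CH2:4]C1OCCO1` carries its hydroxymethyl group on a five-membered ring with two ring oxygens. C4 is the carbon of that group, and O6 is its oxygen. In the aldehyde `CC(C)[CH:2]=[O:5]`, C2 is doubly bonded to O5. On the right we end up with `[O:6]=[CH:4]C1OCCO1` and `CC(C)[CH2:2][OH:5]`. C4-O6 rises to a double bond, and C2-O5 drops to a single bond.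

The saddle point and the minima on both sides are optimised at B3LYP-D3(BJ)/def2-SVP, and every other level we discuss is a single point on those geometries. We have three questions for the board. How high is this saddle point above the separated molecules? How far does that number differ from level to level? And what energy separates the two sides of the step?

The setting, unless another is named: electronic energy, B3LYP-D3(BJ)/def2-SVP, the gas phase, with a barrier measured from the separated molecules.

We start with the level of the geometry, where the calculation gives a barrier of 22.6 kcal/mol above the separated molecules, in electronic energy at B3LYP-D3(BJ)/def2-SVP in the gas phase. Beside it we write the first single point, a barrier of 27.5 kcal/mol above the separated molecules, in electronic energy at B3LYP/def2-SVP//B3LYP-D3(BJ)/def2-SVP in the gas phase. The next single point returns a barrier of 26.9 kcal/mol above the separated molecules, in electronic energy at B3LYP-D3(BJ)/def2-TZVP//B3LYP-D3(BJ)/def2-SVP in the gas phase. Now another functional enters, with a barrier of 26.3 kcal/mol above the separated molecules, in electronic energy at ωB97X-D/def2-SVP//B3LYP-D3(BJ)/def2-SVP in the gas phase. Its partner in the second basis set brings a barrier of 29.4 kcal/mol above the separated molecules, in electronic energy at ωB97X-D/def2-TZVP//B3LYP-D3(BJ)/def2-SVP in the gas phase. At the end of the row stands a barrier of 30.7 kcal/mol above the separated molecules, in electronic energy at ωB97M-V/def2-TZVP//B3LYP-D3(BJ)/def2-SVP in the gas phase.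

Now the reaction energies, with the names in the same order. We begin with a 6.9 kcal/mol reaction energy between the separate, relaxed molecules of the two sides, in electronic energy at B3LYP-D3(BJ)/def2-SVP in the gas phase and write a 6.9 kcal/mol reaction energy between the separate, relaxed molecules of the two sides, in electronic energy at B3LYP/def2-SVP//B3LYP-D3(BJ)/def2-SVP in the gas phase beside it. Next on the board come a 6.1 kcal/mol reaction energy between the separate, relaxed molecules of the two sides, in electronic energy at B3LYP-D3(BJ)/def2-TZVP//B3LYP-D3(BJ)/def2-SVP in the gas phase and a 7.0 kcal/mol reaction energy between the separate, relaxed molecules of the two sides, in electronic energy at ωB97X-D/def2-SVP//B3LYP-D3(BJ)/def2-SVP in the gas phase. The final two entries are a 6.0 kcal/mol reaction energy between the separate, relaxed molecules of the two sides, in electronic energy at ωB97X-D/def2-TZVP//B3LYP-D3(BJ)/def2-SVP in the gas phase and a 6.3 kcal/mol reaction energy between the separate, relaxed molecules of the two sides, in electronic energy at ωB97M-V/def2-TZVP//B3LYP-D3(BJ)/def2-SVP in the gas phase.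

How far does each barrier stand from the one at the level of the geometry? We take the dispersion term by itself to begin with: at B3LYP-D3(BJ)/def2-SVP, in electronic energy, the D3(BJ) dispersion term lowers the barrier, counted from the separated molecules, by 4.9 kcal/mol. Then we write a shift beside each remaining barrier, and with B3LYP-D3(BJ)/def2-SVP as the reference, B3LYP-D3(BJ)/def2-TZVP//B3LYP-D3(BJ)/def2-SVP gives a barrier, counted from the separated molecules, that is 4.3 kcal/mol higher, in electronic energy in the gas phase. For the other functional in the first basis set, with B3LYP-D3(BJ)/def2-SVP as the reference, ωB97X-D/def2-SVP//B3LYP-D3(BJ)/def2-SVP gives a barrier, counted from the separated molecules, that is 3.7 kcal/mol higher, in electronic energy in the gas phase. In the second basis set, with B3LYP-D3(BJ)/def2-SVP as the reference, ωB97X-D/def2-TZVP//B3LYP-D3(BJ)/def2-SVP gives a barrier, counted from the separated molecules, that is 6.8 kcal/mol higher, in electronic energy in the gas phase. We close the row on the board with the final entry: with B3LYP-D3(BJ)/def2-SVP as the reference, ωB97M-V/def2-TZVP//B3LYP-D3(BJ)/def2-SVP gives a barrier, counted from the separated molecules, that is 8.1 kcal/mol higher, in electronic energy in the gas phase.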